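Let us put the two molecules on the board, the diene `COC/[CH:1]=[CH:2]/[CH:9]=[CH:7]/C` and the aldehyde `c1coc([CH:6]=[O:5])n1`. The diene runs C1, C2, C9, C7, with a methoxymethyl group on C1 and a methyl group on C7. The aldehyde has its carbon C6 and its oxygen O5, and an oxazole ring hangs on C6. All four paths start from this pair, and on each of them two new bonds close a six-membered ring that holds one oxygen. What differs is which end of the diene takes which end of the carbonyl group, and then whether the path is called endo or exo.

We write path 4 out in full: `COC/[CH:1]=[CH:2]/[CH:9]=[CH:7]/C.c1coc([CH:6]=[O:5])n1>>COC[C@H:1]1[CH:2]=[CH:9][C@@H:7](C)[O:5][C@@H:6]1c1ncco1`. Here C1-C6 and C7-O5 form through an exo transition state, and the product is `COC[C@H:1]1[CH:2]=[CH:9][C@@H:7](C)[O:5][C@@H:6]1c1ncco1`. Path 2 turns the aldehyde round: C7-C6 and C1-O5 form, again through an exo transition state, and the product is `COC[C@H:1]1[CH:2]=[CH:9][C@@H:7](C)[C@H:6](c2ncco2)[O:5]1`. Path 1 forms those two bonds through an endo transition state and gives `COC[C@H:1]1[CH:2]=[CH:9][C@@H:7](C)[C@@H:6](c2ncco2)[O:5]1`. Path 3 returns to C1-C6 and C7-O5, with an endo transition state, and gives `COC[C@H:1]1[CH:2]=[CH:9][C@@H:7](C)[O:5][C@H:6]1c1ncco1`. On every path, C2-C9 rises to a double bond, C1-C2 and C9-C7 drop to single bonds, and C6-O5 drops to a single bond.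

That leaves us with three questions on the board. How far have the new bonds come at each transition state? How high is each barrier? And does the way round or the endo and exo label separate the paths?

One convention for the atoms: bond orders are Wiberg bond orders in the IAO basis and charges are IAO charges, at B3LYP-D3(BJ)/def2-SVP. We begin with path 4, where the reacting atoms form a ring of six atoms, and the optimised structure has 2.10 Å for C1-C6 and 1.97 Å for C7-O5 at the transition state of path 4. Path 2 shows 2.15 Å for C7-C6 and 1.95 Å for C1-O5 at the transition state of path 2, and there C7-C6 and C1-O5 are about equally far along at the transition state of path 2. Path 1 comes to 2.07 Å for C7-C6 and 1.98 Å for C1-O5 at the transition state of path 1. Path 3 has 2.10 Å for C1-C6 and 1.96 Å for C7-O5 at the transition state of path 3. Looking along all of these structures, the transition state is central in all four paths.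

Now we need a common zero for the heights. The setting, unless another is named: electronic energy, ωB97M-V/def2-TZVP//B3LYP-D3(BJ)/def2-SVP, the gas phase, with a barrier measured from the separated molecules. The four paths line up, in rising order of the barrier in electronic energy above the separated molecules at ωB97M-V/def2-TZVP//B3LYP-D3(BJ)/def2-SVP in the gas phase: path 3, 17.1 kcal/mol, and path 1, 17.3 kcal/mol, about the same; path 4, 19.2 kcal/mol; path 2, 20.6 kcal/mol. Take the two endo paths side by side, which differ in the way round. The barrier in electronic energy above the separated molecules at ωB97M-V/def2-TZVP//B3LYP-D3(BJ)/def2-SVP in the gas phase of path 1 and that of path 3 lie 0.2 kcal/mol apart, which counts as about the same. For this pair, path 3 and path 1 lie too close to name a winner. Next we hold the new bonds of path 3 and change the label to exo: the barrier in electronic energy above the separated molecules at ωB97M-V/def2-TZVP//B3LYP-D3(BJ)/def2-SVP in the gas phase of path 4 lies 2.1 kcal/mol above that of path 3. Then we set the second exo path beside path 3: the barrier in electronic energy above the separated molecules at ωB97M-V/def2-TZVP//B3LYP-D3(BJ)/def2-SVP in the gas phase of path 2 lies 3.5 kcal/mol above that of path 3.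

What do the two carbonyl atoms carry at these saddle points? Path 4 has a charge of 0.13 e on C6 at the transition state of path 4 and a charge of -0.44 e on O5. Path 2 has a charge of 0.11 e on C6 at the transition state of path 2 and a charge of -0.44 e on O5. Path 1 has a charge of 0.12 e on C6 at the transition state of path 1 and a charge of -0.46 e on O5. Path 3 has a charge of 0.12 e on C6 at the transition state of path 3 and a charge of -0.44 e on O5.

We can also read each barrier at the level of the geometries. Path 4 has a barrier of 14.8 kcal/mol in electronic energy above the separated molecules at B3LYP-D3(BJ)/def2-SVP in the gas phase on path 4. Path 2 has a barrier of 14.3 kcal/mol in electronic energy above the separated molecules at B3LYP-D3(BJ)/def2-SVP in the gas phase on path 2. Path 1 has a barrier of 11.5 kcal/mol in electronic energy above the separated molecules at B3LYP-D3(BJ)/def2-SVP in the gas phase on path 1. Path 3 has a barrier of 12.0 kcal/mol in electronic energy above the separated molecules at B3LYP-D3(BJ)/def2-SVP in the gas phase on path 3.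

Last on the board come the four products, listed in rising order of the reaction energy in electronic energy between the separate, relaxed molecules of the two sides at ωB97M-V/def2-TZVP//B3LYP-D3(BJ)/def2-SVP in the gas phase: path 4, -30.5 kcal/mol; path 3, -29.0 kcal/mol, and path 2, -28.6 kcal/mol, about the same; path 1, -25.5 kcal/mol. Does the reaction energy go along with the barrier here? Among the four paths, in three of the four pairs that differ in both, the lower barrier in electronic energy above the separated molecules at ωB97M-V/def2-TZVP//B3LYP-D3(BJ)/def2-SVP in the gas phase goes with the higher reaction energy between the separate, relaxed molecules of the two sides, in the other one with the lower; in one further pair the barrier differs though the reaction energy does not.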